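Start with what sits on the ring. The reactant `C[C:2]1(C)[NH:3][C:5](=O)[CH2:1]1` is a four-membered ring made of C1, C2, N3 and C5. C2 carries two methyl groups and is bonded to the ring nitrogen N3, which still has its hydrogen. C5 is the carbonyl carbon, joined to N3 on one side and to the methylene carbon C1 on the other. The products are `C[C:2](C)=[CH2:1]` and `O=[C:5]=[NH:3]`. Two ring bonds must go: C1-C5 breaks and C2-N3 breaks. In return C2-C1 rises to a double bond, and N3-C5 rises to a double bond as well. The four reacting atoms are the ring itself.

What would one expect from these drawings alone? The forecaster reasoned that trading two single bonds for two new double bonds should be costly, so it expected a tall barrier. The forecaster argued that stretching C2-N3 would put positive charge on a carbon bearing two methyl groups, and that the negative charge left on N3 would be spread onto the neighbouring carbonyl oxygen. It reasoned that stretching C1-C5 would instead put charge on a plain methylene and on a carbonyl carbon, which it thought the poorer choice. C2-N3 was therefore expected to change before C1-C5. The forecaster pictured the path as running in two stages through a single transition state. It also expected that transition state to be central.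

Now walk along the path. Two conventions are needed: unless something else is named, an energy here is an electronic energy at B3LYP-D3(BJ)/def2-SVP in the gas phase, and a barrier is counted from the minimum at the reactant end of the path; and by bond order is meant the Wiberg bond order in the IAO basis, by charge the IAO charge.

The thing to watch on the way up is how the two ring bonds stand against each other. The calculation gives a point on the climb: 27% into the stretch of the path in which the bonds change, the electronic energy at B3LYP-D3(BJ)/def2-SVP in the gas phase stands at 32.3 kcal/mol above the minimum at the reactant end of the path; C1-C5 is 1.57 Å long (bond order 0.86), C2-N3 is 2.01 Å long (0.61).

Next, look at the same two bonds at the top of the profile. In the calculation, 60% into that stretch the energy stands at 45.4 kcal/mol; C1-C5 is 1.81 Å long (bond order 0.54), C2-N3 is 2.35 Å long (0.13). Where is the saddle? By the calculation, the transition state lies at 60% of the stretch of the path in which the bonds change. Comparing the two bonds there, C2-N3 is further along than C1-C5 at the transition state.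

How are the two breakages spread over the path? For the bond at the dimethyl carbon, C2-N3 is half changed at 36% of the stretch of the path in which the bonds change. For the bond at the carbonyl carbon, C1-C5 is half changed at 64% of that stretch. On the sequence: the blind forecast that C2-N3 would change before C1-C5 along the path holds: along the path C1-C5 lags behind C2-N3. On the number of stages: the forecast that the path would run in two stages does not hold: along the path the bonds change in one stage. On the place of the saddle: the forecast that the transition state would be central does not hold: judged by how far the bond changes have come, the transition state is late.

That leaves the height of the climb. The path's own top corresponds to a barrier of 45.4 kcal/mol in electronic energy above the minimum at the reactant end of the path at B3LYP-D3(BJ)/def2-SVP in the gas phase. A single-point energy on the same geometries gives a barrier of 48.1 kcal/mol in electronic energy above the minimum at the reactant end of the path at ωB97M-V/def2-TZVP//B3LYP-D3(BJ)/def2-SVP in the gas phase. On the height: the blind forecast of 52.0 kcal/mol for the barrier in electronic energy above the minimum at the reactant end of the path at B3LYP-D3(BJ)/def2-SVP in the gas phase came out 6.6 kcal/mol too high.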